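`CC[S:3]CC1CC1.FC(F)(F)[C:7](=[O:9])[O:2][OH:8]`

Let us begin at the sulfur. S3 carries an ethyl group and a cyclopropylmethyl group, and its partner is a peracid with a trifluoromethyl group on C7. C7 also bears O9 by a double bond and O2 by a single bond; O2 is joined to O8, and O8 carries H8. We write the whole step on the board: `CC[S:3]CC1CC1.FC(F)(F)[C:7](=[O:9])[O:2][OH:8]>>CC[S@@:3](CC1CC1)=[O:8].FC(F)(F)[C:7]([OH:9])=[O:2]`. The step drawn here, read from left to right, is an oxidation of a sulfide or thiophene at sulfur by a peracid. The barrier is computed for the neutral sulfide and the neutral peracid in the gas phase, so it gives no rate, and this step alone does not show how a sulfide compares with its sulfoxide.

Reading the drawing, we see S3-O8 and H8-O9 form, and we see O8-H8 and O8-O2 break. On the acid side, O2-C7 rises to a double bond and C7-O9 drops to a single bond.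

What should happen, going by the structures alone? The forecaster pictured the sulfur lone pair attacking O8 along the axis of the oxygen-oxygen bond. The forecaster reasoned that S3-O8 and O8-O2 should change in step, like a displacement at oxygen. The forecaster thought that H8 would stay on O8 through the saddle point. It reasoned that H8 would move to O9 only once the oxygen-oxygen bond was essentially gone, so the path would have a second stage of proton relay. The forecaster expected the trifluoromethyl group to weaken the oxygen-oxygen bond, so the barrier should be low. The forecaster reasoned that a strongly exothermic step and so activated a peracid should place the transition state early.

Now to the calculation, and first to our terms. Unless the sentence names something else, read every energy as electronic energy at B3LYP-D3(BJ)/def2-SVP in the gas phase and every barrier as measured from the complex of the two partners. By bond order is meant the Wiberg bond order in the IAO basis.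

Where on the path does the transition state lie? The transition state comes at 18% of the stretch of the path in which the bonds change. We keep our eyes on S3-O8 and O8-O2 there: once 18% of the stretch of the path in which the bonds change lies behind, the electronic energy at B3LYP-D3(BJ)/def2-SVP in the gas phase has come to 10.2 kcal/mol above the complex of the two partners; S3-O8 measures 2.34 Å (bond order 0.33), H8-O9 measures 1.87 Å (0.08), O8-H8 measures 0.99 Å (0.77), O8-O2 measures 1.70 Å (0.63). For the height of this saddle point the calculation has a barrier of 15.5 kcal/mol at ωB97M-V/def2-TZVP//B3LYP-D3(BJ)/def2-SVP in the gas phase, in electronic energy, above the complex of the two partners. Alongside it stands a barrier of 10.2 kcal/mol at B3LYP-D3(BJ)/def2-SVP in the gas phase, in electronic energy, above the complex of the two partners. The blind forecast of 9.0 kcal/mol for the barrier in electronic energy above the complex of the two partners at B3LYP-D3(BJ)/def2-SVP in the gas phase proved 1.2 kcal/mol too low, which counts as a hit. The blind forecast that the transition state would be early holds: at the transition state the four forming and breaking bonds stand, on average, at 16% of their change in bond order; under 40% counts as early and over 60% as late, so it is early; the per cent of the stretch measures something else, the place on the way.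

Do the bonds change together or one after the other? Along the path O8-H8 lags behind O8-O2, and along the path S3-O8 changes before H8-O9. Bond by bond, O8-O2 reaches half of its change at 30% of the stretch of the path in which the bonds change, and S3-O8 reaches half of its change at 40% of that stretch. For the pair S3-O8 and O8-O2, the blind forecast that the two bonds would change together along the path has the numbers leaning against it: they put O8-O2 ahead, though not by enough on every measure for a firm call.

And the shape of the whole path? The forecast that the path would run in two stages does not hold: the path runs in one stage.

We turn to H8: along the path H8-O9 and O8-H8 change together. H8-O9 reaches half of its change at 91% of the stretch of the path in which the bonds change, and O8-H8 reaches half of its change at 93% of that stretch. Now we read the lengths around O8 and H8: once 76% of the stretch of the path in which the bonds change lies behind, the electronic energy at B3LYP-D3(BJ)/def2-SVP in the gas phase has come to 6.5 kcal/mol below the complex of the two partners; S3-O8 measures 1.66 Å (bond order 0.94), H8-O9 measures 1.74 Å (0.18), O8-H8 measures 1.06 Å (0.65), O8-O2 measures 2.31 Å (0.06). At 76% of that stretch the path is not yet at its end: the energy there lies 40.5 kcal/mol above the minimum at the product end of the path. The whole step carries a reaction energy of -47.0 kcal/mol at B3LYP-D3(BJ)/def2-SVP in the gas phase, in electronic energy, between the minima at the two ends of the path. Oxidised sulfur needs a larger basis than def2-SVP. On the same geometries the more reliable ωB97M-V/def2-TZVP gives this step a reaction energy of -57.1 kcal/mol.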